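Let us begin with what the forecaster could see: the structures, the bonds that change, the level, the medium and what was asked. It could see no number of the calculation. So we put on the board exactly what it had in front of it: `C[N:5]([Cl:8])[B-:1]1([CH:2]2OCCO2)OCCO1>>C[N:5]([B:1]1OCCO1)[CH:2]1OCCO1.[Cl-:8]`

The step drawn here, read from left to right, is a shift of carbon from boron to nitrogen with loss of chloride.

Let us read the drawing slowly. The reactant holds two five-membered rings, and each ring has two oxygens and two methylene carbons. In one ring the fifth atom is boron, which carries the formal negative charge. In the other ring the fifth atom is a carbon bonded to that boron. We label this carbon C2 and the boron B1. The fourth substituent on B1 is the nitrogen N5, and N5 also carries a methyl group and the chlorine Cl8. On the right of the arrow, C2 sits on N5, B1 is neutral with three bonds, and Cl8 is a free chloride. Three drawn bonds are involved: C2-N5 forms, C2-B1 breaks and N5-Cl8 breaks.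

Now the forecaster's reasoning, told briefly. The forecaster reasoned that the N5-Cl8 bond would be weak and chloride a good leaving group. It argued that the two oxygens on C2 should stabilise partial positive character at the migrating carbon. The forecaster thought that boron would be relieved of its negative charge as it went trigonal. It also expected the ring oxygens on boron to donate into the emerging empty orbital. The forecaster assumed that the existing bond from nitrogen to boron would preorganise the migration. The forecaster concluded that these features should keep the barrier down.

The same picture was expected to govern the geometry. The forecaster expected C2-B1 to be partly broken at the transition state, and stretched from its normal length. It expected N5-Cl8 to be stretched further, since chloride departure should lead the event and the migrating carbon should follow. The forecaster judged that the two breaking bonds would be comparably advanced, and it concluded that the transition state would be central.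

Now to the calculation, beginning with the bond that leaves boron. The optimised reactant has C2-B1 at 1.65 Å at the reactant end of the path, and the saddle point has C2-B1 at 1.79 Å at the transition state. The forecast of 1.98 Å for C2-B1 proved 0.19 Å too long.

We move across to the chlorine. Here the optimised reactant has N5-Cl8 at 1.82 Å at the reactant end of the path, and the saddle point shows N5-Cl8 at 2.33 Å at the transition state. The forecast of 2.30 Å for N5-Cl8 proved 0.03 Å too short, which counts as a hit.

For the remaining bond the saddle point has C2-N5 at 2.44 Å, and the path closes on C2-N5 at 1.44 Å at the product end of the path.

We turn from lengths to charges and bond orders. Bond orders are Wiberg bond orders in the IAO basis and charges are IAO charges, at B3LYP-D3(BJ)/ma-def2-SVP (with p functions on hydrogen). On the departing atom we find Cl8 with a charge of -0.13 e at the reactant end of the path and Cl8 with a charge of -0.60 e at the transition state. At the nitrogen we find N5 with a charge of -0.35 e at the reactant end of the path and N5 with a charge of -0.25 e at the transition state.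

How far has each bond come at the saddle point? We count a bond order of 0.62 for C2-B1, with a bond order of 0.41 for N5-Cl8 and a bond order of 0.15 for C2-N5. Beside these we write a bond order of 1.01 for N5-B1. As shares of the whole change, N5-Cl8 stands at 55% of its change in bond order, C2-B1 stands at 26% of its change in bond order, and C2-N5 stands at 14% of its change in bond order. The two breaking bonds are thus less evenly advanced than the forecaster expected, with N5-Cl8 ahead of C2-B1. On average the three forming and breaking bonds stand at 31% of their change in bond order. The blind forecast that the transition state would be central does not hold: the transition state is early. Along the path the bonds change in one stage. Along the path C2-B1 changes before C2-N5, and along the path C2-N5 lags behind N5-Cl8.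

That leaves the energies for the end of the board. Unless something else is named, barriers are counted from the minimum at the reactant end of the path and given in free energy (harmonic, 1 M), in a conductor-like polarizable continuum model of tetrahydrofuran, at ωB97M-V/def2-TZVP//B3LYP-D3(BJ)/ma-def2-SVP (with p functions on hydrogen); the geometries were optimised in that medium too. Overall the step comes out with a -74.6 kcal/mol reaction energy in free energy (harmonic, 1 M) between the minima at the two ends of the path at ωB97M-V/def2-TZVP//B3LYP-D3(BJ)/ma-def2-SVP (with p functions on hydrogen) in a conductor-like polarizable continuum model of tetrahydrofuran. For the climb itself the calculation gives a barrier of 20.5 kcal/mol in free energy (harmonic, 1 M) above the minimum at the reactant end of the path at ωB97M-V/def2-TZVP//B3LYP-D3(BJ)/ma-def2-SVP (with p functions on hydrogen) in a conductor-like polarizable continuum model of tetrahydrofuran. The blind forecast of 13.0 kcal/mol for the barrier in free energy (harmonic, 1 M) above the minimum at the reactant end of the path at ωB97M-V/def2-TZVP//B3LYP-D3(BJ)/ma-def2-SVP (with p functions on hydrogen) in a conductor-like polarizable continuum model of tetrahydrofuran proved 7.5 kcal/mol too low.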